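The question: in this step, which bonds change between which atoms, and what stands at each reacting atom as drawn? Each of the two carbons bonded to the imine nitrogen carries a methyl group and a hydrogen, and one of them also carries a carboxylic acid group: `C/[CH:1]=[N:9]/[CH:7](C)[C:6](=O)O>>C[C-:1]=[N+:9]=[CH:7]C.O=[CH:6]O`. The steps of its class are taken from two public data sets and computed anew: those in which the same pattern of bonds between the same elements forms, breaks and changes in order. The reactant, `C/[CH:1]=[N:9]/[CH:7](C)[C:6](=O)O`, is one open-chain molecule, an imine that bears a carboxylic acid group. C1 is the imine carbon: it bears a methyl group and H1, and it is double-bonded to N9. N9 carries no hydrogen and has a single bond to C7. C7 is a saturated carbon with three substituents besides N9: a methyl group, a hydrogen and the carboxyl carbon C6. C6 bears a carbonyl oxygen and a hydroxyl group. The bonds of the two methyl groups, the hydrogen on C7 and both oxygens of C6 stay as drawn. C1-H1 breaks, and C7-C6 breaks. C6-H1 forms. The hydrogen H1 passes between two carbons that are not bonded to each other in the reactant, since N9 and C7 stand between them. C7-N9 rises to a double bond. The products are formic acid, `O=[CH:6]O`, in which C6 now bears the former H1 in place of C7, and `C[C-:1]=[N+:9]=[CH:7]C`, a chain in which N9 stands between two double bonds, to C1 and to C7, with a formal positive charge on N9 and a formal negative charge on C1. C1 now bears its methyl group and no hydrogen. The geometries come from B3LYP-D3(BJ)/def2-SVP; the barriers, electronic energies in the gas phase, count from the minimum at the reactant end of the path. This step's barrier is 73.9 kcal/mol at B3LYP/def2-SVP and 73.5 kcal/mol at B3LYP-D3(BJ)/def2-SVP: it moves by -0.4 kcal/mol. The 48 steps of its class computed alike show -0.2 kcal/mol in the median for that change, eight of ten between -0.7 kcal/mol and +0.2 kcal/mol: this step lies inside that span. Between B3LYP/def2-SVP and B3LYP-D3(BJ)/def2-SVP the class's median move is small, -0.2 kcal/mol: on a next step of this class computed alike it is the allowance that counts: 0.5 kcal/mol around the barrier at B3LYP/def2-SVP with the median added, as in eight of ten or more of these steps. On this step itself 73.9 kcal/mol with the median added gives 73.7 kcal/mol, 0.2 kcal/mol from the 73.5 kcal/mol at B3LYP-D3(BJ)/def2-SVP: within that allowance; with nothing added the two barriers lie 0.4 kcal/mol apart; this step is itself among the 48 steps counted.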